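`O=CC[C@:9]1([Cl:5])[N:7]=[N:4]1`

The bonds that have to go are C9-N7 and C9-N4, the two links between C9 and the nitrogen pair in `O=CC[C@:9]1([Cl:5])[N:7]=[N:4]1>>O=CC[C:9][Cl:5].[N:7]#[N:4]`. The ring on the left has three atoms. No bond is drawn as forming. C9 also carries Cl5 and a two-carbon chain that ends in an aldehyde group, and on the right that carbon keeps just these two neighbours. N7-N4 is drawn double on the left and triple on the right, in the departing dinitrogen. As drawn, from left to right, this step is a loss of dinitrogen from a diazirine to a carbene.

A sceptic stops here and asks what has to be known. How high is the saddle point on this path? Counted from where, and in which kind of energy? Does each further correction move that height up or down, and by how much? And where does the path end, relative to its start? A barrier is a difference, so both of its ends have to be fixed, along with the quantity being compared. That convention comes in one statement: unless something else is named, an energy here is an electronic energy at ωB97M-V/def2-TZVP on geometries from B3LYP-D3(BJ)/def2-SVP in the gas phase, and a barrier is counted from the reactant at its lowest located minimum.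

On that footing, the step has a barrier of 34.0 kcal/mol in electronic energy above the reactant at its lowest located minimum at ωB97M-V/def2-TZVP//B3LYP-D3(BJ)/def2-SVP in the gas phase. That figure is the bare electronic one. What comes with the vibrations at zero point? The calculation has a barrier of 31.8 kcal/mol in electronic energy with zero-point energy above the reactant at its lowest located minimum at ωB97M-V/def2-TZVP//B3LYP-D3(BJ)/def2-SVP in the gas phase. Seen as a shift, going from electronic energy to electronic energy with zero-point energy at B3LYP-D3(BJ)/def2-SVP in the gas phase lowers the barrier, counted from the reactant at its lowest located minimum, by 2.2 kcal/mol. What does the enthalpy show? The same saddle point stands at a barrier of 32.0 kcal/mol in enthalpy above the reactant at its lowest located minimum at ωB97M-V/def2-TZVP//B3LYP-D3(BJ)/def2-SVP in the gas phase. Seen as a shift, going from electronic energy to enthalpy at B3LYP-D3(BJ)/def2-SVP in the gas phase lowers the barrier, counted from the reactant at its lowest located minimum, by 2.0 kcal/mol.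

Next comes the quantity that stands in a rate expression. The free energy of activation is the free-energy difference between the saddle point and the reactant at a stated temperature and standard state, the quantity that fixes the rate constant of the step. Here the step has a barrier of 31.7 kcal/mol in free energy (harmonic, 1 atm) above the reactant at its lowest located minimum at ωB97M-V/def2-TZVP//B3LYP-D3(BJ)/def2-SVP in the gas phase. As a shift, going from electronic energy to free energy (harmonic, 1 atm) at B3LYP-D3(BJ)/def2-SVP in the gas phase lowers the barrier, counted from the reactant at its lowest located minimum, by 2.3 kcal/mol. What of the low modes? Treated after Grimme, they give a barrier of 31.6 kcal/mol in free energy (low modes after Grimme, 1 atm) above the reactant at its lowest located minimum at ωB97M-V/def2-TZVP//B3LYP-D3(BJ)/def2-SVP in the gas phase. And the standard state? Moved to the other reference concentration, the two treatments give a barrier of 31.7 kcal/mol in free energy (harmonic, 1 M) above the reactant at its lowest located minimum at ωB97M-V/def2-TZVP//B3LYP-D3(BJ)/def2-SVP in the gas phase and a barrier of 31.6 kcal/mol in free energy (low modes after Grimme, 1 M) above the reactant at its lowest located minimum at ωB97M-V/def2-TZVP//B3LYP-D3(BJ)/def2-SVP in the gas phase.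

Where does the step lead? Its right side is the carbene `O=CC[C]Cl` beside `N#N`. The path has an 11.3 kcal/mol reaction energy in electronic energy between the minima at the two ends of the path at B3LYP-D3(BJ)/def2-SVP in the gas phase. The same path has a 7.0 kcal/mol reaction energy in electronic energy between the minima at the two ends of the path at ωB97M-V/def2-TZVP//B3LYP-D3(BJ)/def2-SVP in the gas phase.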